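`C/N=[CH:9]/N.C[C:8](C)(C)[CH:3]=O`

Which atoms make up the ring in which the bonds of this step change, and how high is its barrier?

The ring in which the bonds change holds four reacting atoms at the saddle point, C3, C9, H9 and C8, and they belong to the reaction `C/N=[CH:9]/N.C[C:8](C)(C)[CH:3]=O>>C[CH:8](C)C.C/N=[C:9](/N)[CH:3]=O`. A carbon-carbon bond forms, a carbon-hydrogen bond forms, a carbon-carbon bond breaks and a carbon-hydrogen bond breaks: this pattern the step shares with the other members of its class, steps that start from two molecules, all from a public data set, all recomputed at one level. The class takes in which changing bonds share an atom and leaves out all else in a structure; in size the members go up to 10 non-hydrogen atoms.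

Let us take the two molecules one at a time, as they are drawn. The molecule on the left is a formamidine that carries one methyl group on its imine nitrogen. Its central carbon, C9, bears the hydrogen H9, a double bond to that methylated nitrogen, and a single bond to an amino nitrogen with two hydrogens of its own. The partner is pivalaldehyde. Its aldehyde carbon, C3, bears one hydrogen, a double bond to oxygen, and a single bond to C8. That C8 is the central carbon of a tert-butyl group, and three methyl groups stand on it. Both molecules are neutral as drawn.

Now the changes, one bond at a time. In the formamidine, C9-H9 breaks. In the aldehyde, C8-C3 breaks. Between the two molecules, C8-H9 forms and C3-C9 forms. What is new in the products is this: C8 bears the former H9, which makes isobutane, and C9 bears the formyl group through the new C3-C9 bond, which makes a formyl-substituted formamidine.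

Measured from the separated molecules, the two barriers share one level, B3LYP-D3(BJ)/def2-SVP in the gas phase, which also gave geometries and harmonic frequencies; in this class two molecules meet at the saddle point. No vibration is ever at rest; what all of them keep at absolute zero is the zero-point energy, and its change enters the barrier. In electronic energy the barrier is 77.5 kcal/mol, with zero-point energy 75.7 kcal/mol: this step's correction comes to -1.8 kcal/mol. -1.5 kcal/mol is the median correction over 85 of the class's steps, and -2.5 kcal/mol to -0.6 kcal/mol holds four in five of them; the step told here lies inside that range. A margin of 1.0 kcal/mol around the electronic barrier less 1.5 kcal/mol took in at least four in five of these steps: keep it for a further step. Checked on this step itself: 76.0 kcal/mol from the rule, 75.7 kcal/mol from the calculation, a distance of 0.3 kcal/mol, inside the margin. On the same geometries the more reliable ωB97M-V/def2-TZVP gives this step an electronic barrier of 84.9 kcal/mol.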